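The forecaster had the two drawn structures, the list of bonds that change, and the method to be used. It had no energy, no distance and no picture of the saddle point. That is about what a chemist has when sketching a rearrangement on the back of an envelope.

The starting material is `[H]/N=[N+](\[NH-])C(=O)O`, with labels `[H]/[N:4]=[N+:2](\[NH-:5])[C:8](=O)O`. Three nitrogens sit in a row. The middle one, N2, carries a formal positive charge and holds the carboxyl carbon C8. Its neighbour N5 carries one hydrogen and a formal negative charge. On the other side, N4 is drawn with a double bond to N2. The product is `[H]/[N:4]=[N:2]\[NH:5][C:8](=O)O`, in which the carboxyl group stands on N5 and no formal charges are left. The carboxyl group therefore moves from one nitrogen to the next: N5-C8 forms and C8-N2 breaks. N2, N5 and C8 are the reacting atoms, and they make up a ring of three atoms at the saddle point.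

The forecaster reasoned that the negatively charged nitrogen would attack the carbonyl carbon while the old bond to the central nitrogen lets go. It argued that cancelling two adjacent formal charges should release a lot of energy. From that release the forecaster inferred that the transition state should come early, that the breaking bond would be only somewhat stretched, and that the forming bond would still be long. On the barrier, the forecaster thought that the attacking lone pair would already lie next to the carbon, so the cost of reaching it should be small. It reasoned also that the small ring would force poor orbital alignment, so the barrier should not vanish altogether.

Now to the optimised structures, starting with geometry. The old bond starts with a C8-N2 distance of 1.50 Å at the reactant end of the path, and the saddle point shows a C8-N2 distance of 1.62 Å at the transition state. For this breaking bond, the forecast of 1.72 Å for C8-N2 is 0.10 Å longer than the calculated value and counts as a hit. The new bond is found with an N5-C8 distance of 1.79 Å, on its way to an N5-C8 distance of 1.37 Å at the product end of the path. The blind forecast of 1.95 Å for N5-C8 at the transition state is 0.16 Å longer than the calculated value.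

Distances say where the atoms are; bond orders say how much bonding has been handed over. A word on definitions: the bond orders are of Wiberg's kind, in the IAO basis and the charges are IAO charges, at B3LYP-D3(BJ)/def2-SVP. The migrating carbon keeps a C8-N2 bond order of 0.58 at the transition state and has an N5-C8 bond order of 0.48. Expressed as progress, on average the two forming and breaking bonds stand at 36% of their change in bond order. On the placement of the saddle point along the path, the blind forecast that the transition state would be early holds: the transition state is early.

What remains is the height of the climb. The convention for energies is this: unless something else is named, an energy here is an electronic energy at ωB97M-V/def2-TZVP on geometries from B3LYP-D3(BJ)/def2-SVP in the gas phase, and a barrier is counted from the minimum at the reactant end of the path. The shift ends with a reaction energy in electronic energy between the minima at the two ends of the path at ωB97M-V/def2-TZVP//B3LYP-D3(BJ)/def2-SVP in the gas phase that comes to -31.3 kcal/mol. Getting the carboxyl group across the three-atom ring costs a barrier of 39.2 kcal/mol in electronic energy above the minimum at the reactant end of the path at ωB97M-V/def2-TZVP//B3LYP-D3(BJ)/def2-SVP in the gas phase. As to that height, the blind forecast of 14.0 kcal/mol for the barrier in electronic energy above the minimum at the reactant end of the path at ωB97M-V/def2-TZVP//B3LYP-D3(BJ)/def2-SVP in the gas phase lies 25.2 kcal/mol under the calculated value.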